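In `COc1cccc([C@@H:1]([CH:5]=[CH2:9])[O:3][C:2](C(F)(F)F)=[NH:7])c1>>COc1cccc(/[CH:1]=[CH:5]\[CH2:9][NH:7][C:2](C(F)(F)F)=[O:3])c1` the bond to make is N7-C9 and the bond to break is O3-C1. C2-O3 rises to a double bond and N7-C2 drops to a single bond. On the carbon chain, C1-C5 rises to a double bond and C5-C9 drops to a single bond. The trifluoromethyl group stays on C2 and the methoxyphenyl ring stays on C1. As drawn, from left to right, this step is a [3,3]-sigmatropic rearrangement of an allylic imidate to an amide (the Overman type). At the saddle point the reacting atoms form a ring of six atoms, a chair.

How high is the climb to that saddle point, and does one number cover it? How far does the number move with the kind of energy? And how far with another method on the same geometries, or with a solvent around the molecule?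

Unless something else is named, an energy here is an electronic energy at ωB97M-V/def2-TZVP on geometries from B3LYP-D3(BJ)/def2-SVP in the gas phase and a barrier is counted from the reactant at its lowest located minimum. The calculation gives the step a barrier that comes to 36.8 kcal/mol above the reactant at its lowest located minimum, in electronic energy at ωB97M-V/def2-TZVP//B3LYP-D3(BJ)/def2-SVP in the gas phase. The next rung on the ladder of energies is a barrier that comes to 35.5 kcal/mol above the reactant at its lowest located minimum, in electronic energy with zero-point energy at ωB97M-V/def2-TZVP//B3LYP-D3(BJ)/def2-SVP in the gas phase. One rung on stands a barrier that comes to 35.1 kcal/mol above the reactant at its lowest located minimum, in enthalpy at ωB97M-V/def2-TZVP//B3LYP-D3(BJ)/def2-SVP in the gas phase. The rung after that carries a barrier that comes to 37.1 kcal/mol above the reactant at its lowest located minimum, in free energy (harmonic, 1 atm) at ωB97M-V/def2-TZVP//B3LYP-D3(BJ)/def2-SVP in the gas phase.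

The treatment of low modes after Grimme places the entropy of each vibration between that of a harmonic oscillator and that of a free rotor, the softer the vibration the closer to the rotor, while zero-point energy and enthalpy stay harmonic. This treatment yields a barrier that comes to 36.5 kcal/mol above the reactant at its lowest located minimum, in free energy (low modes after Grimme, 1 atm) at ωB97M-V/def2-TZVP//B3LYP-D3(BJ)/def2-SVP in the gas phase. A change of standard state leaves the step with a barrier that comes to 37.1 kcal/mol above the reactant at its lowest located minimum, in free energy (harmonic, 1 M) at ωB97M-V/def2-TZVP//B3LYP-D3(BJ)/def2-SVP in the gas phase, and with a barrier that comes to 36.5 kcal/mol above the reactant at its lowest located minimum, in free energy (low modes after Grimme, 1 M) at ωB97M-V/def2-TZVP//B3LYP-D3(BJ)/def2-SVP in the gas phase.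

Now keep the geometries and swap the method: the barrier in electronic energy above the reactant at its lowest located minimum in the gas phase, always with the saddle point and the minima on both sides as optimised at B3LYP-D3(BJ)/def2-SVP, comes to 30.2 kcal/mol at B3LYP-D3(BJ)/def2-SVP, 37.1 kcal/mol at M06-2X/6-311+G(d,p), 35.0 kcal/mol at PBE0-D3(BJ)/def2-SVP, 38.0 kcal/mol at ωB97X-D/def2-SVP and 36.8 kcal/mol at ωB97M-V/def2-TZVP. How does each method stand against the one that built the geometries? To begin with, set against B3LYP-D3(BJ)/def2-SVP, M06-2X/6-311+G(d,p)//B3LYP-D3(BJ)/def2-SVP raises the barrier, counted from the reactant at its lowest located minimum, by 6.9 kcal/mol; both barriers are in electronic energy in the gas phase. Next, set against B3LYP-D3(BJ)/def2-SVP, PBE0-D3(BJ)/def2-SVP//B3LYP-D3(BJ)/def2-SVP raises the barrier, counted from the reactant at its lowest located minimum, by 4.8 kcal/mol; both barriers are in electronic energy in the gas phase. The third comparison runs the same way round: set against B3LYP-D3(BJ)/def2-SVP, ωB97X-D/def2-SVP//B3LYP-D3(BJ)/def2-SVP raises the barrier, counted from the reactant at its lowest located minimum, by 7.8 kcal/mol; both barriers are in electronic energy in the gas phase.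

What happens once a solvent surrounds the molecule? Going from the gas phase to a conductor-like polarizable continuum model of toluene at B3LYP-D3(BJ)/def2-SVP, in electronic energy, lowers the barrier, counted from the reactant at its lowest located minimum, by 1.9 kcal/mol. With the second model of that solvent, going from the gas phase to the SMD (solvation model based on density) continuum model of toluene at B3LYP-D3(BJ)/def2-SVP, in electronic energy, lowers the barrier, counted from the reactant at its lowest located minimum, by 2.0 kcal/mol. Turning to the other solvent, going from the gas phase to a conductor-like polarizable continuum model of acetonitrile at B3LYP-D3(BJ)/def2-SVP, in electronic energy, lowers the barrier, counted from the reactant at its lowest located minimum, by 3.6 kcal/mol. Its second model completes the set: going from the gas phase to the SMD (solvation model based on density) continuum model of acetonitrile at B3LYP-D3(BJ)/def2-SVP, in electronic energy, lowers the barrier, counted from the reactant at its lowest located minimum, by 3.9 kcal/mol.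

Where does the step lead, once past the saddle point? The step shows a reaction energy of -18.1 kcal/mol between the minima at the two ends of the path, in electronic energy at ωB97M-V/def2-TZVP//B3LYP-D3(BJ)/def2-SVP in the gas phase. The path has a reaction energy of -22.6 kcal/mol between the minima at the two ends of the path, in electronic energy at B3LYP-D3(BJ)/def2-SVP in the gas phase.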